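`c1ccc(-c2nc(C)cn2-c2ccnc(n2)NC[C@H:2]2[N:3]([CH2:4]C2)[C:6](=[O:5])[c:1]2sccn2)cc1`

The part that moves is the amide bond C6-N3, in this molecule: `c1ccc(-c2nc(C)cn2-c2ccnc(n2)NC[C@H:2]2[N:3]([CH2:4]C2)[C:6](=[O:5])[c:1]2sccn2)cc1`. The step is a turn around the bond from carbon to nitrogen in a tertiary amide. The carbonyl carbon C6 carries O5 and is bonded through C1 to a thiazole ring, where C1 sits between the ring nitrogen and the ring sulfur. N3 belongs to an azetidine ring, and its ring neighbours are C2 and C4. They are different partners: C4 is a bare ring methylene, while C2 carries the side chain, a methylene and then an amine nitrogen leading to a pyrimidine. That pyrimidine bears an imidazole with a phenyl group and a methyl group on it. The drawing leaves several things open. Which ring carbon lies on the side of O5 at each end of the turn? How far round do the groups on N3 go at the top, and does N3 keep its shape there? Does the amide bond stretch, and what does the turn cost? Do the two ends sit level in energy? The neural network potential OrbMol v2 yielded coordinates and energies. Take the ends first. The side of O5 is held by C2 at the outset and by C4 at the finish. Then the top itself. At the top the torsion angle O5-C6-N3-C4 comes to 63°; it is about 150° at the outset and about -15° at the finish. At the top the torsion angle O5-C6-N3-C2 comes to -42°; it is about 15° at the outset and about -150° at the finish. At the top both groups on N3 lean toward O5, one on each face of the carbonyl plane. Now the bonds at the axis. At the outset C6-N3 is 1.35 Å, at the top 1.42 Å, at the finish 1.35 Å. The potential approximates ωB97M-V in def2-TZVPD. At the top the total of the bond angles around N3 comes to about 325°; it is 350° at the outset and 349° at the finish. C6-O5 is 1.21 Å at the top, against 1.22 Å at the outset and 1.22 Å at the finish. C6-C1 stays at 1.49 Å throughout. Now the energies. The scale is gas-phase electronic energy, from the first minimum. Turning the bond from the outset to the top takes a 14.3 kcal/mol barrier. One starting conformer stands behind the barrier. The end lies at 0.5 kcal/mol against the start, which counts as level. Only one of the two ways over the top was computed.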